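Notes to self on a nitrone meeting a terminal alkyne, starting with what sits where. The dipole is `C1CC1[N+:5](=[CH2:1])[O-:3]`: C1 is a bare methylene end with two hydrogens, N5 in the middle bears the cyclopropyl group and the formal plus charge, and O3 bears the formal minus charge. The alkyne is `C1COC(C[C:4]#[CH:2])O1`: C2 is the free end with its one hydrogen, C4 is the substituted end, and from C4 a methylene link runs to a five-membered cyclic acetal.

Each partner has two ends, so there are two ways to join them, and each way is named by where the substituted carbon lands. One way is substituted carbon at oxygen: `C1CC1[N+:5](=[CH2:1])[O-:3].C1COC(C[C:4]#[CH:2])O1>>C1COC(C[C:4]2=[CH:2][CH2:1][N:5](C3CC3)[O:3]2)O1`. Here C1-C2 forms and O3-C4 forms, giving `C1=C(CC2OCCO2)ON(C2CC2)C1`, where the ring oxygen sits on the carbon that carries the acetal arm. The other way is substituted carbon at carbon: `C1CC1[N+:5](=[CH2:1])[O-:3].C1COC(C[C:4]#[CH:2])O1>>C1COC(C[C:4]2=[CH:2][O:3][N:5](C3CC3)[CH2:1]2)O1`. Here C1-C4 forms and O3-C2 forms, giving `[CH:2]1=[C:4](CC2OCCO2)[CH2:1][N:5](C2CC2)[O:3]1`, where the ring oxygen sits on the carbon that carries the hydrogen. Either way two bonds form and a five-membered ring closes. In the drawing, C1-N5 drops to a single bond and C2-C4 drops to a double bond on both paths. The atoms are the same, and what differs is the pairing.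

From the structures alone, one would expect two things to weigh in. The forecaster reasoned that the cyclopropyl group on N5 would lie near C1. It reasoned that an alkyl-bearing alkyne carbon next to C1 would be the less comfortable placing, and that O3 would be the smaller and more flexible terminus. The forecaster argued that the alkyl group would push electron density onto the far end of the triple bond, and that C2 would be the more nucleophilic site. It thought that C1 would be the more electrophilic end of the dipole. The forecaster expected that C1 with C2 and O3 with C4 would be the better matched pairing, and that the pairing of C1 with C4 would go against both preferences. The forecaster expected that the path with oxygen on the substituted carbon would have the lower barrier, and that the gap would be clear but moderate.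

For the energies from here on, the setting, unless another is named: electronic energy, ωB97M-V/def2-TZVP//B3LYP-D3(BJ)/def2-SVP, the gas phase, with a barrier measured from the separated molecules. On the order of the two barriers: the blind forecast that the substituted carbon at oxygen path would have the lower barrier holds: the barrier in electronic energy above the separated molecules at ωB97M-V/def2-TZVP//B3LYP-D3(BJ)/def2-SVP in the gas phase on the substituted carbon at carbon path, 14.0 kcal/mol, is higher than that on the substituted carbon at oxygen path, 12.2 kcal/mol. The blind forecast of 2.5 kcal/mol for the gap by which the substituted carbon at oxygen path would lie below the other, both barriers taken in electronic energy above the separated molecules at ωB97M-V/def2-TZVP//B3LYP-D3(BJ)/def2-SVP in the gas phase, came out 0.7 kcal/mol too large, which counts as a hit. Path against path, the barrier in electronic energy above the separated molecules at ωB97M-V/def2-TZVP//B3LYP-D3(BJ)/def2-SVP in the gas phase of the substituted carbon at oxygen path lies 1.8 kcal/mol below that of the substituted carbon at carbon path. The substituted carbon at oxygen path is favoured over the substituted carbon at carbon path, of the paths computed.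

Now the saddle points themselves, one question at a time. In both, the reacting atoms form a ring of five atoms: C1, N5, O3 and the two alkyne carbons. Before any talk of bonds and atoms, a note on terms: by bond order is meant the Wiberg bond order in the IAO basis, by charge the IAO charge, at B3LYP-D3(BJ)/def2-SVP. How far along the path do they stand? The transition state is early in both paths. And the two new bonds on each path? C1-C2 stands at 38% of its change in bond order at the transition state of the substituted carbon at oxygen path, and O3-C4 stands at 26% of its change in bond order. C1-C4 stands at 37% of its change in bond order at the transition state of the substituted carbon at carbon path, and O3-C2 stands at 30% of its change in bond order.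

Where does the charge sit on the dipole's ends? The charge on O3 at the transition state of the substituted carbon at oxygen path, -0.47 e, is more negative than that at the transition state of the substituted carbon at carbon path, -0.44 e. The charge on C1 at the transition state of the substituted carbon at carbon path, -0.18 e, and that at the transition state of the substituted carbon at oxygen path, -0.18 e, are about the same.

Over on the alkyne carbons, the calculation has 0.02 e on C4 at the transition state of the substituted carbon at oxygen path and -0.26 e on C2. The matching pair is -0.08 e on C4 at the transition state of the substituted carbon at carbon path and -0.17 e on C2.

Product side next: the reaction energy in electronic energy between the separate, relaxed molecules of the two sides at ωB97M-V/def2-TZVP//B3LYP-D3(BJ)/def2-SVP in the gas phase on the substituted carbon at oxygen path, -52.1 kcal/mol, is lower than that on the substituted carbon at carbon path, -50.8 kcal/mol. And the barriers a second time: the barrier in electronic energy above the separated molecules at B3LYP-D3(BJ)/def2-SVP in the gas phase on the substituted carbon at oxygen path, 6.0 kcal/mol, is lower than that on the substituted carbon at carbon path, 8.6 kcal/mol.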